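`Cl[B-:1](Cl)([CH2:5][CH:4]=[CH2:7])[N+:9](C1OCCO1)=[CH2:8]>>Cl[B:1](Cl)[N:9](C1OCCO1)[CH2:8][CH2:7][CH:4]=[CH2:5]`

`CC(C)(C)[N+:9]([B-:1](Cl)(Cl)[CH2:5][CH:4]=[CH2:7])=[CH2:8]>>CC(C)(C)[N:9]([B:1](Cl)Cl)[CH2:8][CH2:7][CH:4]=[CH2:5]`

Each of the two reactions drawn here, read from left to right, is a transfer of the allyl group from boron to the imine carbon within the adduct of an allylborane with an imine, over a ring of six, giving an aminoborane.

The single change between the two structures is the group on N9: a 1,3-dioxolan-2-yl group in the 1,3-dioxolan-2-yl member, a tert-butyl group in the tert-butyl member. The 1,3-dioxolan-2-yl group is a ring of five atoms, two oxygens and three carbons, bound to N9 through the carbon between the oxygens; the tert-butyl group is bound to N9 through a carbon bearing three methyl groups. In each reactant, B1 bears two chlorines and an allyl group whose carbon on boron is C5 and whose terminal alkene carbon is C7. B1 is also bonded to N9, which is double-bonded to the methylene carbon C8; B1 carries a formal negative charge and N9 a formal positive one. In both members C7-C8 forms and C5-B1 breaks, while C4-C5 rises to a double bond and C7-C4 and N9-C8 each drop to a single bond. The ring of the transfer runs C7, C4, C5, B1, N9, C8. The changed group therefore sits on a ring atom that keeps its three neighbours, next to B1, where a bond breaks, and next to C8, where one forms. Each product is an uncharged aminoborane: N9 bears the unchanged group, B1 with its two chlorines, and a chain of C8, C7, C4 and C5 that ends in the terminal C4-C5 double bond.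

No structure is optimised anew for either level: the geometries are those of B3LYP-D3(BJ)/def2-SVP; the zero of both barriers is the reactant at its lowest located minimum; no lower barrier is named where the two lie within 1.0 kcal/mol; the numbers compared are electronic energies in the gas phase.

At B3LYP/def2-SVP the calculation gives 11.4 kcal/mol for the 1,3-dioxolan-2-yl member and 18.4 kcal/mol for the tert-butyl member, a gap of 7.0 kcal/mol with the 1,3-dioxolan-2-yl member as the lower.

The 1,3-dioxolan-2-yl member's barrier stands at 10.7 kcal/mol and the tert-butyl member's at 16.1 kcal/mol at B3LYP-D3(BJ)/def2-SVP, a gap of 5.4 kcal/mol with the 1,3-dioxolan-2-yl member as the lower.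

With the change of level the 1,3-dioxolan-2-yl member's barrier moves by -0.7 kcal/mol and the tert-butyl member's by -2.3 kcal/mol: the gap (the tert-butyl member's barrier less the 1,3-dioxolan-2-yl member's) goes from +7.0 kcal/mol to +5.4 kcal/mol and so moves by 1.6 kcal/mol.

Across 101 counted pairs of 97 reactions in this class, a single barrier moves by a median of 1.5 kcal/mol, the gap of a pair by a median of 0.3 kcal/mol, signs left aside; eight of ten gaps stay within 1.1 kcal/mol; of the 73 pairs whose gap is called at B3LYP/def2-SVP, the order at B3LYP-D3(BJ)/def2-SVP is the same in 64, the reverse in none and too close to call in 9; the count takes in this pair too.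

Should a further pair of this class come up, the gap at B3LYP-D3(BJ)/def2-SVP is usually found within 1.1 kcal/mol of the gap at B3LYP/def2-SVP; the barriers themselves move at least twice as far: 1.5 kcal/mol in the median against 0.3 kcal/mol; what is counted is what the change of level does to a pair's gap, not the error of either level.

With 1.6 kcal/mol, the move of this pair's gap lies beyond the allowance of 1.1 kcal/mol; and the order stands: the lower barrier is the 1,3-dioxolan-2-yl member's at B3LYP/def2-SVP and at B3LYP-D3(BJ)/def2-SVP.

How often such an estimate holds was counted on some computed cases of the class; for further cases it may hold less often.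

The members are compared by their boat transition states, and the chair ones are left out.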